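`C/[CH:3]=[C:1](/O)[NH:9][C:2](N)=O`

What happens to the atoms in this step, and what barrier does it carry?

The ring of atoms in which the bonds change holds four atoms at the saddle point, C1, C3, C2 and N9, and the step as drawn is `C/[CH:3]=[C:1](/O)[NH:9][C:2](N)=O>>[H]/[N:9]=[C:1](\O)[CH:3](C)[C:2](N)=O`. The steps of one class all share one pattern of changing bonds between the same elements; in this step a carbon-carbon bond forms, a carbon-nitrogen bond breaks, a carbon-nitrogen single bond becomes a double bond and a carbon-carbon double bond becomes a single bond; the members are steps that start from one molecule, taken from two public data sets and computed anew. The sorting looks at the changing bonds and at which of them share an atom, at nothing beyond in the molecule; the members hold up to 10 non-hydrogen atoms.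

Take the reactant atom by atom. It is an open chain built on a urea unit. C2 is the carbonyl carbon of that unit: it bears the doubly bonded oxygen and an amino group, and its third bond runs to N9. N9 carries one hydrogen and links C2 to C1. C1 bears a hydroxyl group and a double bond to C3, and C3 bears a methyl group and one hydrogen. In the step, C2-C3 forms as the new bond and N9-C2 breaks. C1-C3 drops to a single bond, and N9-C1 rises to a double bond. In the product, C3 is a saturated carbon bonded to both C1 and C2, C2 belongs to a primary amide group, and C1 bears the hydroxyl group and a double bond to N9, an imine nitrogen with one hydrogen.

B3LYP-D3(BJ)/def2-SVP for energies, geometries and harmonic frequencies alike, an ideal gas at 298.15 K and 1 atm; in this class one molecule passes through the saddle point, and barriers count from the minimum at the reactant end of the path. The Gibbs free energy of activation is the electronic barrier plus the changes in zero-point energy and thermal enthalpy, plus the entropy term, which is minus the temperature times the change in entropy. In electronic energy the barrier is 59.4 kcal/mol, in free energy 57.6 kcal/mol: this step's correction comes to -1.8 kcal/mol. 194 steps of the class are counted: their median correction is -1.7 kcal/mol, and four of five run from -3.4 kcal/mol to -0.6 kcal/mol; this step's correction lies inside that range. Taking 1.7 kcal/mol off the electronic barrier of each of these steps gave the one in free energy to within 1.7 kcal/mol in at least four cases in five: the margin to keep. The rule's answer for this step is 57.7 kcal/mol, the calculated barrier 57.6 kcal/mol; they part by 0.1 kcal/mol: inside the margin.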